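Start at the reactant end of the path, and take nothing on trust. The step is drawn as `O=[N+]([O-])[C:5]1=[CH:7][C@H:6]([SiH3:4])[CH:3]=[CH:1]1>>O=[N+]([O-])[C:5]1=[CH:1][C@@H:3]([SiH3:4])[CH:6]=[CH:7]1`. Check the left side atom by atom. The ring has five carbons: C5, C7, C6, C3 and C1. C5 carries the nitro group. C6 carries Si4 of the silyl group and one hydrogen. C3, C1 and C7 each carry one hydrogen. The ring holds two double bonds, C5-C7 and C3-C1. On the right side Si4 stands on C3, and the double bonds lie at C1-C5 and C6-C7.

Now read off what has to change. Si4-C6 breaks, and Si4-C3 is the new bond. C6-C7 rises to a double bond, and so does C1-C5. C3-C1 drops to a single bond, and so does C5-C7. C5 keeps its nitro group on both sides, yet both of its ring bonds are among the changes. Drawn without labels, the two sides differ in the stereo mark alone.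

The step drawn here, read from left to right, is a [1,5]-sigmatropic shift of a silyl group around a cyclopentadiene ring.

The drawing gives no heights and no distances along the way, and those need terms of their own. Unless something else is named, an energy here is an electronic energy at B3LYP-D3(BJ)/def2-SVP in the gas phase, and a barrier is counted from the minimum at the reactant end of the path. Likewise, by bond order is meant the Wiberg bond order in the IAO basis, by charge the IAO charge.

How is Si4 tied to C6 in the calculation, and how to C3? 1% into the stretch of the path in which the bonds change, the electronic energy at B3LYP-D3(BJ)/def2-SVP in the gas phase stands at 2.0 kcal/mol above the minimum at the reactant end of the path; Si4-C3 is 2.60 Å long (bond order 0.07), Si4-C6 is 1.95 Å long (0.75).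

Where does the transition state lie? The transition state comes at 50% of the stretch of the path in which the bonds change.

What do the bond changes themselves say of that position? Judged by how far the bond changes have come, the transition state is central.

In how many stages do those bonds change? Along the path the bonds change in one stage.

How high is the transition state above the start? The climb comes out as a barrier of 13.5 kcal/mol in electronic energy above the minimum at the reactant end of the path at B3LYP-D3(BJ)/def2-SVP in the gas phase. A second calculation gives a barrier of 11.8 kcal/mol in electronic energy above the minimum at the reactant end of the path at ωB97M-V/def2-TZVP//B3LYP-D3(BJ)/def2-SVP in the gas phase.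

Further along the path, what ties Si4 to C3, and what is left of its tie to C6? 76% into the stretch of the path in which the bonds change, the electronic energy at B3LYP-D3(BJ)/def2-SVP in the gas phase stands at 7.1 kcal/mol above the minimum at the reactant end of the path; Si4-C3 is 1.99 Å long (bond order 0.69), Si4-C6 is 2.41 Å long (0.14). At 76% of that stretch the path is not yet at its end: the energy there lies 7.1 kcal/mol above the minimum at the product end of the path. The step comes with a 0.0 kcal/mol reaction energy in electronic energy between the minima at the two ends of the path at B3LYP-D3(BJ)/def2-SVP in the gas phase.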